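The forecaster thought of symmetry the moment the structures came up. I write them down: `Brc1ccc([C:5]([CH2:6][CH2:3][CH:7]=[CH2:2])=[CH2:4])cc1>>Brc1ccc([C:5](=[CH2:6])[CH2:4][CH2:2][CH:7]=[CH2:3])cc1`.

The step drawn here, read from left to right, is a Cope rearrangement.

The molecules on the two sides of this step are the same, though atoms have changed places: the step is degenerate.

I read the bonds off the drawing and commit to them. C3-C6 breaks. C2-C4 forms. C2-C7 drops to a single bond, and C5-C4 drops to a single bond. C7-C3 rises to a double bond, and C6-C5 rises to a double bond. The bromophenyl group stands on C5, on both sides of the arrow.

Now the reasoning I have to test. The forecaster reasoned that a step with identical ends should pass through a symmetric transition state. It expected the forming and the breaking bond to come out roughly equal, and it expected the saddle point to sit centrally along the path. The forecaster pictured C5 and C7 as the central carbons of two allyl halves with some odd-electron character. It argued that the aryl group on C5 would spread that character into its ring. That should tighten the structure and shorten both partial bonds against the bare hydrocarbon. It expected the same aryl group to bring the barrier below that of the bare hydrocarbon.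

I leave the forecast and open the calculation. I start with the geometry. The optimised reactant has a C3-C6 distance of 1.54 Å at the reactant end of the path. The product side gives a C2-C4 distance of 1.54 Å at the product end of the path.

Now the saddle point. The reacting atoms form a ring of six atoms, a chair. This structure carries a single imaginary frequency of 375i cm-1.

I go to the new bond, and the calculation has a C2-C4 distance of 1.80 Å at the transition state. The forecast of 1.87 Å for C2-C4 turned out 0.07 Å too long, which counts as a hit.

I turn to the bond that breaks, where the structure has a C3-C6 distance of 1.78 Å. The forecast of 1.87 Å for C3-C6 turned out 0.09 Å too long, which counts as a hit.

I set the two side by side. C2-C4 at the transition state, 1.80 Å, and C3-C6, 1.78 Å, are about the same.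

Next I want the height of the climb. Here the level is ωB97M-V/def2-TZVP//B3LYP-D3(BJ)/def2-SVP in the gas phase, energies are told in electronic energy and a barrier is measured from the minimum at the reactant end of the path, save where something else is named. Between the two ends I find a reaction energy that comes to 0.0 kcal/mol between the minima at the two ends of the path, in electronic energy at ωB97M-V/def2-TZVP//B3LYP-D3(BJ)/def2-SVP in the gas phase.

I check the medium before I settle on a height. The barrier, counted from the reactant at its lowest located minimum, falls by 1.3 kcal/mol on the way from the gas phase into the SMD (solvation model based on density) continuum model of toluene, at B3LYP-D3(BJ)/def2-SVP, in electronic energy. One more medium: the barrier, counted from the reactant at its lowest located minimum, falls by 1.5 kcal/mol on the way from the gas phase into the SMD (solvation model based on density) continuum model of acetonitrile, at B3LYP-D3(BJ)/def2-SVP, in electronic energy.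

Now the barrier itself, method by method. The barrier in electronic energy above the minimum at the reactant end of the path in the gas phase, always with the saddle point and the minima on both sides as optimised at B3LYP-D3(BJ)/def2-SVP, comes to 29.9 kcal/mol at B3LYP-D3(BJ)/def2-SVP, 31.9 kcal/mol at M06-2X/6-31G(d), 27.5 kcal/mol at PBE0-D3(BJ)/def2-SVP, 28.2 kcal/mol at PBE0-D3(BJ)/def2-TZVP and 36.5 kcal/mol at ωB97M-V/def2-TZVP. The blind forecast of 28.0 kcal/mol for the barrier in electronic energy above the minimum at the reactant end of the path at ωB97M-V/def2-TZVP//B3LYP-D3(BJ)/def2-SVP in the gas phase turned out 8.5 kcal/mol too low.

My last question is how far each bond has come at the saddle point. Bond orders are Wiberg bond orders in the IAO basis and charges are IAO charges, at B3LYP-D3(BJ)/def2-SVP. The new bond shows C2-C4 with a bond order of 0.67 at the transition state, and the breaking one shows C3-C6 with a bond order of 0.69. Around the ring I read C7-C3 with a bond order of 1.30 and C2-C7 with a bond order of 1.32. The other pair stands at C6-C5 with a bond order of 1.25 and C5-C4 with a bond order of 1.26.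

How many stages are there? The path has a single stage. Which bond moves ahead? Along the path C2-C4 changes before C3-C6. Set against the ends of the path, C2-C4 has covered 68% of the way to its product bond order at the transition state. For the breaking partner, C3-C6 has covered 31% of the way to its product bond order. I note a synchronicity of 0.62 at the transition state.

Where does that put the saddle point? On average the two forming and breaking bonds stand at 49% of their change in bond order at the transition state. The blind forecast that the transition state would be central holds: this is a central transition state.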